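`O=[C:4]=[CH:1]Cl.CC[C:8](C)=[C:6]=O`

How do these two ketenes join up, which bond moves first, and how high is the climb?

Start with the groups on the reacting atoms. In the chlorine-bearing molecule, the terminal carbon C1 carries a chlorine and a hydrogen, and next to it stands C4, the central carbon, which holds an oxygen. In the other molecule, the terminal carbon C8 carries a methyl group and an ethyl group, and next to it stands C6, again a central carbon with its oxygen. Written out with labels, the reaction is `O=[C:4]=[CH:1]Cl.CC[C:8](C)=[C:6]=O>>CC[C@@:8]1(C)[C:4](=O)[C@H:1](Cl)[C:6]1=O`.

Now compare the two sides. C1-C6 forms and C4-C8 forms, so each terminal carbon becomes bonded to the central carbon of the other molecule. C1-C4 drops to a single bond, and C8-C6 drops to a single bond. Walk round the ring on the right: C1, C4, C8, C6 and back to C1. The ring has four members, and its two carbonyl groups stand across from each other. C1 keeps its chlorine and hydrogen, and C8 keeps its methyl group and ethyl group.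

As drawn, from left to right, this step is a [2+2] cycloaddition of two ketenes to a cyclobutane-1,3-dione.

What would one expect from these structures with no calculation at hand? A forecaster tried exactly that. One would expect the two alkyl groups to push electron density toward C8. In the forecaster's view C8 would be the most nucleophilic site present. The forecaster reasoned that the chlorine on C1 would drain density from its ketene and make C4 a good electrophile. It concluded that C4-C8 should therefore develop first, and that C1 would swing in afterwards to close onto C6. The path should then run in two stages, with C4-C8 formation in the first and the ring closure at C1-C6 in the second. The forecaster judged the transition state central, with the first bond partly formed and the second still long. The forecaster reasoned that distorting both ketenes would cost energy, and that the polar match between the partners should pull the barrier down. The forecaster guessed a definite value from that balance.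

Those were the expectations, so let us turn to the calculation. What follows is electronic energy at B3LYP-D3(BJ)/def2-SVP in the gas phase wherever nothing else is named, with each barrier counted from the complex of the two partners. The bond orders are of Wiberg's kind, in the IAO basis.

We follow the path from the reactant end toward the product end, and we stop at the saddle point. Where does the transition state lie? The transition state lies at 20% of the stretch of the path in which the bonds change. Watch two distances there, C1-C6 and C4-C8. 20% into the stretch of the path in which the bonds change, the electronic energy at B3LYP-D3(BJ)/def2-SVP in the gas phase stands at 23.6 kcal/mol above the complex of the two partners; C1-C6 is 1.83 Å long (bond order 0.54), C4-C8 is 2.91 Å long (0.08). C1-C6 is further along than C4-C8 at the transition state. The blind forecast that the transition state would be central does not hold: judged by how far the bond changes have come, the transition state is early.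

How high is this saddle point? The calculation sets the climb at a barrier of 23.6 kcal/mol in electronic energy above the complex of the two partners at B3LYP-D3(BJ)/def2-SVP in the gas phase. Beside it stands a barrier of 27.5 kcal/mol in electronic energy above the complex of the two partners at ωB97M-V/def2-TZVP//B3LYP-D3(BJ)/def2-SVP in the gas phase. For the height, the blind forecast of 23.0 kcal/mol for the barrier in electronic energy above the complex of the two partners at B3LYP-D3(BJ)/def2-SVP in the gas phase lies 0.6 kcal/mol under the calculated value and counts as a hit.

Do the two new bonds change together or one after the other? C1-C6 reaches half of its change at 17% of the stretch of the path in which the bonds change, while C4-C8 reaches half of its change at 65% of that stretch. Concerning the sequence, the blind forecast that C4-C8 would change before C1-C6 along the path does not hold: along the path C1-C6 changes before C4-C8. The forecast that the path would run in two stages does not hold: the path has a single stage.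

How do the two bonds stand further along the stretch? 99% into the stretch of the path in which the bonds change, the electronic energy at B3LYP-D3(BJ)/def2-SVP in the gas phase stands at 5.8 kcal/mol below the complex of the two partners; C1-C6 is 1.52 Å long (bond order 0.93), C4-C8 is 1.70 Å long (0.81). At 99% of that stretch the path is not yet at its end: the energy there lies 22.7 kcal/mol above the minimum at the product end of the path. The step as a whole has a reaction energy of -28.5 kcal/mol in electronic energy between the minima at the two ends of the path at B3LYP-D3(BJ)/def2-SVP in the gas phase.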